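Question: for the step `CC(N)([CH:9]=[O:2])[C:8](O)([OH:4])[CH3:3]>>CC(N)([CH:9]([OH:2])[CH3:3])[C:8](O)=[O:4]`, which bonds change between which atoms, what separates its barrier in two kinds of calculation, and where does the step stand among its class?

In the reactant `[CH3:3][C:8](O)([OH:4])C(C)(N)[CH:9]=[O:2]`, C8 carries two hydroxyl groups and the methyl group C3, and its neighbouring carbon carries a methyl group, an amino group and the aldehyde group of C9 and O2.

What changes in this step is this: a carbon-carbon bond forms, a hydrogen-oxygen bond forms, a carbon-carbon bond breaks, a hydrogen-oxygen bond breaks, a carbon-oxygen single bond becomes a double bond and a carbon-oxygen double bond becomes a single bond; the class of this step holds steps that start from one molecule, taken from two public data sets and computed anew, that share one pattern of such changes with it.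

Of a structure only the changing bonds, and which of them have an atom in common, decide on membership; 10 non-hydrogen atoms is the largest member's size.

Of the two hydroxyl groups on C8, the one that reacts is O4-H4; the other carries no label. C9 bears one hydrogen beside its double bond to O2. C3-C8 breaks and C9-C3 forms, and the methyl group C3 changes its carbon. O4-H4 breaks and O2-H4 forms. C8-O4 rises to a double bond and C9-O2 drops to a single bond. At the saddle point C3, C8, O4, H4, O2 and C9 form a ring of six atoms. What is new in the product `[CH3:3][CH:9]([OH:2])C(C)(N)[C:8](=[O:4])O` lies at two carbons: C9 now bears a hydroxyl group, the methyl group C3 and its hydrogen, and C8 is now the carbon of a carboxylic acid group, with O4 doubly bonded to it.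

Both barriers are electronic energies in the gas phase, counted from the minimum at the reactant end of the path, on geometries from B3LYP-D3(BJ)/def2-SVP.

-0.6 kcal/mol: by so much this step's barrier moves from M06-2X/def2-TZVP, 60.3 kcal/mol, to ωB97M-V/def2-TZVP, 59.7 kcal/mol.

Eight of ten of the 178 steps of its class computed alike show a move between -0.5 kcal/mol and +2.2 kcal/mol, with a median of +0.4 kcal/mol: this step lies under the lower end of that span.

A small median move, +0.4 kcal/mol: the allowance is what to mind; take the barrier at M06-2X/def2-TZVP of a next step computed alike and add the median of its class; the barrier at ωB97M-V/def2-TZVP should lie within 1.8 kcal/mol of that: of the steps counted, eight of ten or more bear that out.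

This step's own barriers, 60.3 kcal/mol at M06-2X/def2-TZVP and 59.7 kcal/mol at ωB97M-V/def2-TZVP, differ by 0.6 kcal/mol; with the median added the sum reads 60.7 kcal/mol and misses by 1.0 kcal/mol: within the allowance; on this step the median added makes the miss larger, not smaller; the allowance is the longer of the span's two sides from the median, so a step beyond the end nearer the median can still lie within the allowance.

This step is itself among the 178 steps counted.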